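`Brc1ccc(-[c:3]2[n:10][n:6][cH:11][n:5][n:4]2)cc1.C[C:9]#[CH:1]>>C[C:9]1=[CH:1][C@:3]2(c3ccc(Br)cc3)[N:10]=[N:6][C@H:11]1[N:5]=[N:4]2`

`Br[c:3]1[n:10][n:6][cH:11][n:5][n:4]1.C[C:9]#[CH:1]>>C[C:9]1=[CH:1][C@:3]2(Br)[N:10]=[N:6][C@H:11]1[N:5]=[N:4]2`

Each of the two reactions drawn here, read from left to right, is a Diels-Alder reaction of an azine with an alkyne.

The single change between the two structures stands on C3: the 4-bromophenyl member carries a 4-bromophenyl ring there, joined through one of its ring carbons, and the bromo member carries a bromine atom. In the 4-bromophenyl member, the bromine stands on the ring carbon opposite that link. The rest of the two drawings is identical. The azine in each member is a tetrazine, a six-membered ring of four nitrogens and two carbons, running C3, N10, N6, C11, N5, N4 round the ring. C11 carries a hydrogen. The alkyne in both is propyne: C9 carries a methyl group, C1 carries a hydrogen, and C1-C9 is the triple bond.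

Two bonds form, C3-C1 and C11-C9, and none is drawn as breaking. C3, the atom that bears the changed group, is itself a reacting atom and takes one of the new bonds. C1-C9 drops from a triple to a double bond. In the old ring, C3-N4, C3-N10, N5-C11 and N6-C11 drop to single bonds, and N4-N5 and N10-N6 rise to double bonds.

Each product is a bicycle with C3 and C11 as bridgeheads, linked by three two-atom bridges: C1-C9, N4-N5 and N10-N6. All four nitrogens stay in it. C3 now has four neighbours: C1, N4, N10 and the changed group.

A gap is called only where it is larger than 1.0 kcal/mol; either member's barrier starts from the separated molecules; every barrier below is an electronic energy at B3LYP-D3(BJ)/def2-SVP; each structure is the one optimised in the gas phase, with the solvent model added by a single-point calculation.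

In the gas phase, the 4-bromophenyl member has a barrier of 14.7 kcal/mol and the bromo member one of 13.5 kcal/mol; between the two lies a gap of 1.2 kcal/mol, the bromo member being the lower.

The 4-bromophenyl member comes to a barrier of 14.8 kcal/mol in a conductor-like polarizable continuum model of acetonitrile, the bromo member to one of 13.8 kcal/mol, a gap of 1.0 kcal/mol: too close to call.

Set against the gas phase, the conductor-like model of acetonitrile moves the 4-bromophenyl member's barrier by +0.1 kcal/mol and the bromo member's by +0.3 kcal/mol; the gap between the two, counted as the bromo member's barrier less the 4-bromophenyl member's, changes from -1.2 kcal/mol to -1.0 kcal/mol, by 0.2 kcal/mol.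

With 100 pairs of 84 reactions of this class counted, the sizes of the moves have these medians: 0.3 kcal/mol for a barrier, 0.4 kcal/mol for a gap; for eight of ten gaps the move is 0.9 kcal/mol or less; taken over the 46 pairs whose gap is called in the gas phase: the same order in the conductor-like model of acetonitrile in 33, the other order in 1, too close to call in 12; this pair is one of those counted.

Should a further pair of this class come up, the gap in the conductor-like model of acetonitrile is estimated as the gap in the gas phase, plus or minus 0.9 kcal/mol in eight cases of ten; a barrier by itself moves by 0.3 kcal/mol in the median, no further than a gap (0.4 kcal/mol); these numbers are on the change of medium alone, not on how true the continuum model is.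

This pair's gap moves by 0.2 kcal/mol, within the allowance of 0.9 kcal/mol; and the order that is called in the gas phase cannot be called in the conductor-like model of acetonitrile.

How often such an estimate holds was counted on some computed cases of the class; for further cases it may hold less often.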